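I start with what the forecaster could see. It had the two drawn molecules, the bonds that change, the level, the medium and the question. It had no number of the calculation. So I begin where it began, with the drawing.

The reaction is `Clc1cccc([C:3]#[N+:4][O-:9])c1.C[C:7]#[C:8]Br>>C[c:7]1[o:9][n:4][c:3](-c2cccc(Cl)c2)[c:8]1Br`.

As drawn, from left to right, this step is a 1,3-dipolar cycloaddition of a nitrile oxide to an alkyne.

Partner A is `[O-:9][N+:4]#[C:3]c1cccc(Cl)c1`, which bears C3, N4 and O9, and partner B is `C[C:7]#[C:8]Br`, which bears C7 and C8.

I read the structures atom by atom. C3 carries the aryl ring with its chlorine. C3 is triple-bonded to N4, and N4 is bonded to O9. N4 has a formal plus charge and O9 a formal minus charge. In the other molecule, C7 and C8 share a triple bond. C7 carries the methyl group and C8 carries the bromine. Two bonds form: C3-C8 and O9-C7. The product ring has five atoms: O9, N4, C3, C8 and C7.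

Now I retell the forecast. The forecaster reasoned that the carbon-carbon bond would be the more advanced of the two new bonds. It reasoned that the carbon-oxygen bond would trail and form later, since it mistook the oxygen end for the softer end, though in the usual picture of a nitrile oxide it is the harder one. It thought that the bromine on C8 would steer the attack. The forecaster guessed one length for each new bond. It expected the carbon-carbon distance to be the shorter one.

Next comes the look of the saddle point. The forecaster expected both distances to stay far from their final ring lengths. It pictured the alkyne still close to straight and the dipole still close to linear. It concluded that the transition state would sit early on the path.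

Then the barrier. The forecaster argued that the barrier would have to pay for drawing the two partners into a tight arrangement. It argued that the barrier would also have to pay for distorting a linear dipole and a linear alkyne. It judged that a bromine-bearing alkyne would react somewhat more readily than a plain one, and that this aryl dipole would be reasonably activated. From these thoughts the forecaster guessed one figure.

That is the whole forecast. I turn to the calculation and take one item at a time. How many stages are there? The path has a single stage.

I start with the new carbon-carbon bond. The optimised structure has a C3-C8 distance of 2.28 Å at the transition state. The forecast of 2.20 Å for C3-C8 proved 0.08 Å too short, which counts as a hit. Next comes a C3-C8 distance of 1.44 Å at the product end of the path.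

Now the carbon-oxygen bond. The computed saddle point has an O9-C7 distance of 2.31 Å at the transition state. The forecast of 2.40 Å for O9-C7 proved 0.09 Å too long, which counts as a hit. The path then brings an O9-C7 distance of 1.34 Å at the product end of the path.

Distances are one measure. Bond orders are another, and I need their definition before I use them. The charges are IAO charges and the bond orders are of Wiberg's kind, in the IAO basis, at B3LYP-D3(BJ)/def2-SVP.

The two forming bonds show a C3-C8 bond order of 0.24 at the transition state and an O9-C7 bond order of 0.19. Inside the old frameworks I find an N4-O9 bond order of 1.42, a C3-N4 bond order of 2.11 and a C8-C7 bond order of 2.51. I put the forming bonds on a scale from start to finish. C3-C8 stands at 20% of its change in bond order. O9-C7 stands at 17% of its change in bond order. The two forming bonds have made 18% of their change in bond order on average. The blind forecast that the transition state would be early holds: the transition state is early.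

What about the charge on each partner? The saddle point has a net charge of 0.02 e on partner A at the transition state and a net charge of -0.02 e on partner B at the transition state.

Energies are next, so I fix the terms now. The level is ωB97M-V/def2-TZVP//B3LYP-D3(BJ)/def2-SVP in the gas phase, the energies are given in free energy (low modes after Grimme, 1 atm) and a barrier is counted from the complex of the two partners, unless something else is named.

I look at the frontier orbitals. The gap from the HOMO of partner A to the LUMO of partner B at B3LYP-D3(BJ)/def2-SVP, 7.0 eV, is larger than the gap from the HOMO of partner B to the LUMO of partner A at B3LYP-D3(BJ)/def2-SVP, 5.1 eV.

Now the price of bending each partner. The electronic distortion energy of partner B at B3LYP-D3(BJ)/def2-SVP in the gas phase, 9.8 kcal/mol, is smaller than that of partner A, 16.5 kcal/mol. Against that price stands an electronic interaction energy of -14.6 kcal/mol between the two distorted partners at the transition state at B3LYP-D3(BJ)/def2-SVP in the gas phase.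

How much does the whole step release? The two ends of the path are separated by a reaction energy that comes to -76.8 kcal/mol in free energy (low modes after Grimme, 1 atm) between the minima at the two ends of the path at ωB97M-V/def2-TZVP//B3LYP-D3(BJ)/def2-SVP in the gas phase.

Two barriers remain. The calculation gives a barrier of 11.6 kcal/mol in electronic energy above the separated molecules at B3LYP-D3(BJ)/def2-SVP in the gas phase.

The second one is the figure I have been working toward. The computed answer is a barrier of 22.0 kcal/mol in free energy (low modes after Grimme, 1 atm) above the complex of the two partners at ωB97M-V/def2-TZVP//B3LYP-D3(BJ)/def2-SVP in the gas phase. The blind forecast of 19.0 kcal/mol for the barrier in free energy (low modes after Grimme, 1 atm) above the complex of the two partners at ωB97M-V/def2-TZVP//B3LYP-D3(BJ)/def2-SVP in the gas phase proved 3.0 kcal/mol too low.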